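`c1cc([CH2:9]/[CH:7]=[CH:10]\[CH:2]=[CH:5]/[CH:11]=[CH2:6])co1`

Make H9-C6, break H9-C9: those are the two bonds that have to change partners in `c1cc([CH2:9]/[CH:7]=[CH:10]\[CH:2]=[CH:5]/[CH:11]=[CH2:6])co1>>c1cc(\[CH:9]=[CH:7]/[CH:10]=[CH:2]\[CH:5]=[CH:11]/[CH3:6])co1`. As drawn, from left to right, this step is a [1,7]-sigmatropic hydrogen shift.

Note to self, the reactant as drawn. It is a furan, a five-membered ring of four carbons and one oxygen, and none of the ring atoms carries a label. The side chain hangs on the ring carbon one atom removed from the oxygen. That chain has seven carbons, read outward as C9, C7, C10, C2, C5, C11, C6. C9 is the methylene carbon joined to the ring; it bears H9 and one further hydrogen, and it has no double bond. Then come three double bonds in an unbroken conjugated run: C7-C10, C2-C5 and C11-C6. C7-C10 is drawn cis, with C9 and C2 on the same side. C2-C5 is drawn cis too, with C10 and C11 on the same side. C7, C10, C2, C5 and C11 each bear one hydrogen. C6 is the open methylene end of the chain, with two hydrogens.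

Now the reacting atoms at the two ends: C9 holds H9 and C6 has to take it. H9-C9 breaks and H9-C6 forms. The whole double-bond pattern of the chain is rewritten in the same step. C9-C7, C10-C2 and C5-C11 each rise to a double bond, and C7-C10, C2-C5 and C11-C6 each drop to a single bond.

The product has a methyl group at C6, which now bears the former H9, and a new cis triene whose C9 end, with one hydrogen, is joined directly to the furan ring.

Counted from the reactant at its lowest located minimum; in this class one molecule passes through the saddle point; all at B3LYP-D3(BJ)/def2-SVP, geometries and harmonic frequencies too, as an ideal gas at 298.15 K and 1 atm. A Gibbs free energy of activation adds to the electronic barrier the changes in zero-point energy, thermal enthalpy and, times minus the temperature, entropy. In electronic energy 19.2 kcal/mol, in free energy 19.5 kcal/mol: this reaction's correction comes to +0.3 kcal/mol. The entropy term alone comes to +3.8 kcal/mol: a single molecule keeps its translation and nearly all its rotation on the way to the saddle point. 333 reactions of the class are counted: their median correction is -0.6 kcal/mol, and four of five run from -1.4 kcal/mol to 0.0 kcal/mol; here it lies over that range. Taking 0.6 kcal/mol off the electronic barrier of each of these reactions gave the one in free energy to within 0.8 kcal/mol in at least four cases in five: the margin to keep. 19.2 kcal/mol less 0.6 kcal/mol leaves 18.6 kcal/mol; computed: 19.5 kcal/mol; the gap, 0.9 kcal/mol, lies outside the margin. B3LYP-D3(BJ)/def2-SVP puts this step's electronic barrier too low: on the same geometries ωB97M-V/def2-TZVP gives 26.3 kcal/mol.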